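The bonds to be made and broken carry the atom labels of the reaction as drawn: `O=[C:3]([CH:6]=[N+:8]=[N-:1])[CH2:4]C1OCCO1>>[N:1]#[N:8].O=[C:3]=[CH:6][CH2:4]C1OCCO1`. The step drawn here, read from left to right, is a Wolff rearrangement. C4-C6 forms and C4-C3 breaks: C4 passes from C3 to C6. C6-N8 breaks as well. The left side is one molecule, `[N-:1]=[N+:8]=[CH:6][C:3](=O)[CH2:4]C1OCCO1`. C3 is a carbonyl carbon, double-bonded to its oxygen and single-bonded to C4 and C6. C6 carries one hydrogen and the diazo group, with the formal positive charge on N8 and the formal negative charge on N1. C4 is a methylene carbon, and its remaining bond runs to a ring carbon. That ring has five members, two oxygen atoms and three carbon atoms, and the carbon bearing the side chain stands between the two oxygen atoms. The right side is two molecules, dinitrogen `[N:1]#[N:8]` and the ketene `O=[C:3]=[CH:6][CH2:4]C1OCCO1`. N8 and N1 make up the dinitrogen, drawn with a triple bond. In the ketene, C3-C6 rises to a double bond, and C3 has no neighbour beyond C6 and its oxygen, which is double-bonded to it. C6 carries its hydrogen and C4. All energies are electronic energies in the gas phase; a reaction energy is the difference between the separate, relaxed molecules of the two sides; one set of geometries, optimised at B3LYP-D3(BJ)/def2-SVP, serves both levels. This step's reaction energy is -23.7 kcal/mol at B3LYP-D3(BJ)/def2-SVP and -35.3 kcal/mol at ωB97M-V/def2-TZVP; that is a shift of -11.6 kcal/mol. For this class (110 counted steps), shifts run from -12.1 kcal/mol to -10.9 kcal/mol in eight cases of ten, with a median of -11.2 kcal/mol; this step is among those counted and lies inside that span. For a further step of this class, take 11.2 kcal/mol off its reaction energy at B3LYP-D3(BJ)/def2-SVP to estimate the one at ωB97M-V/def2-TZVP; the margin is 0.9 kcal/mol (how far the span above reaches from its median); such a margin covers the move from one level to the other and says nothing of the error left at the second. This step by the rule: -23.7 kcal/mol less 11.2 kcal/mol comes to -34.9 kcal/mol, where ωB97M-V/def2-TZVP gives -35.3 kcal/mol, 0.4 kcal/mol away, inside the margin.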